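Picture what the forecaster could see: two drawn reactants, `C[C:2](=O)[NH2:3]` and `N[CH:6]=O`, two drawn products, `C[C:2](=O)[C:6](N)=O` and `[NH3:3]`, and the list of bonds that change. What could it not see? Any number of the calculation.

Read the structures with me. In the reactants C2 is a carbonyl carbon that bears a methyl group and the amino nitrogen N3. C6 is the carbonyl carbon of the other reactant and bears H6 and an amino group of its own. Between the reactants and the products C2-C6 forms, N3-H6 forms, C6-H6 breaks and C2-N3 breaks. The four reacting atoms make a ring of four atoms at the transition state.

How did the forecaster get to a barrier? It reasoned that nothing activates the step. The forecaster judged C6-H6 to be a strong bond with little acidity. It thought that C2-N3 has partial double-bond character and that the lone pair on N3 is delocalised, so that N3 should be a poor base. To take up H6, the forecaster argued, N3 would have to pyramidalise and twist out of conjugation at a cost. It expected a very high barrier for a four-centre exchange in the gas phase. The forecaster assumed some relief from acylium-like character at C2 and carbamoyl-anion-like character at C6.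

And the geometry? The forecaster expected the hydrogen to be substantially transferred, because in the forecaster's view protonating N3 is what would make it a leaving group. C6-H6 should therefore be stretched well beyond its normal length. The forecaster reasoned that C6 could attack only once its hydrogen is mostly gone and C2-N3 has loosened. It expected the carbon-carbon bond to be the less developed one, yet it thought that the small ring would keep C2 and C6 from sitting very far apart. With an advanced hydrogen transfer and a stretched C2-N3, the forecaster concluded that the transition state would be late.

The RGD1 data set reports no path followed from this saddle point at a DFT level; it assigned the saddle point to this reaction with a trained classifier. The saddle point and the energies are the set's: electronic energies at B3LYP-D3/TZVP in the gas phase, each side as the set optimised it, each molecule on its own. Ours, at B3LYP-D3(BJ)/def2-SVP on the set's geometries, are the bond orders (Wiberg, IAO basis) and the IAO charges.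

Take the new carbon-carbon contact to begin with. The optimised saddle point has C2-C6 measuring 2.32 Å at the transition state. On this distance, the forecast of 2.05 Å for C2-C6 is 0.27 Å shorter than the calculated value. What about the bond that gives up the hydrogen? There the structure shows C6-H6 measuring 1.63 Å. The forecast of 1.45 Å for C6-H6 is 0.18 Å shorter than the calculated value. The other two sides of the ring complete the picture, with N3-H6 measuring 1.15 Å and C2-N3 measuring 1.60 Å.

How high is the saddle point? The calculation finds a 66.7 kcal/mol barrier above the separate reactants. For the height: the blind forecast of 85.0 kcal/mol for the barrier lies 18.3 kcal/mol over the calculated value. The two sides of the reaction differ by an 8.5 kcal/mol reaction energy. For the way back you have a reverse barrier above the separate products that comes to 58.2 kcal/mol.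

How far has each bond come at the saddle point? The bond orders tell you that C6-H6 stands at 72% of its change in bond order at the transition state, and N3-H6 stands at 60% of its change in bond order. For the two bonds at C2, C2-C6 stands at 25% of its change in bond order, and C2-N3 stands at 38% of its change in bond order. Set side by side, C6-H6 is further along than C2-C6 at the transition state, and N3-H6 is further along than C2-N3 at the transition state. Over the whole ring, on average the four forming and breaking bonds stand at 49% of their change in bond order at the transition state. As to the look of the transition state, the blind forecast that the transition state would be late does not hold: this is a central transition state.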